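What stands on the reacting atoms? The step as drawn is `C[C:5](/[CH:8]=[CH:9]/c1ccoc1)=[N+:1]=[N-:4]>>C[C:5]1=[CH:8][C@@H:9](c2ccoc2)[N:4]=[N:1]1`. C5 carries a methyl group and is bonded to C8 and to N1, and N1 is bonded in turn to the end nitrogen N4. As drawn, N1 bears a positive and N4 a negative formal charge. C8 carries one hydrogen and is bonded to C9, which carries one hydrogen and a furan ring. The furan ring therefore sits directly on one end of the new bond, and the methyl group sits on C5.

The step drawn here, read from left to right, is a 1,5-electrocyclisation of a vinyldiazo compound to a 3H-pyrazole.

What must change? The product holds a five-membered ring, and one new bond closes it: C9-N4 forms. No bond breaks. C8-C5 rises to a double bond. C9-C8 drops to a single bond. C5-N1 drops to a single bond as well. N1-N4 is drawn double on both sides, and a drawing alone cannot settle what happens to it on the way. Nor does a drawing give any distance, any charge or any energy, so each of these has to be asked for in turn.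

How long is the new bond at the saddle point? The optimised structure has C9-N4 at 2.26 Å at the transition state, set beside C9-N4 at 1.49 Å at the product end of the path. A distance alone is a poor measure of bonding, so a second yardstick is needed. By bond order is meant the Wiberg bond order in the IAO basis, by charge the IAO charge, at B3LYP-D3(BJ)/def2-SVP. On that yardstick, C9-N4 stands at 35% of its change in bond order at the transition state, with a C9-N4 bond order of 0.39.

What of the other bonds in the chain? The calculation has a C8-C5 bond order of 1.48 and a C9-C8 bond order of 1.34. Toward the nitrogen end stand a C5-N1 bond order of 1.18 and an N1-N4 bond order of 2.11.

Where does this place the saddle point between reactant and product? The transition state is early. Is there any pause along the way? Along the path the bonds change in one stage.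

Do the two ends of the new bond change their charges on the way there? The calculation starts from C9 with a charge of -0.17 e at the reactant end of the path and N4 with a charge of -0.14 e. At the saddle point it has C9 with a charge of -0.18 e at the transition state and N4 with a charge of -0.11 e.

What remains open is the cost, and where the step ends. Unless something else is named, an energy here is a free energy (low modes after Grimme, 1 atm) at ωB97M-V/def2-TZVP on geometries from B3LYP-D3(BJ)/def2-SVP in the gas phase and a barrier is counted from the minimum at the reactant end of the path. For the climb, the calculation arrives at a 23.2 kcal/mol barrier at ωB97M-V/def2-TZVP//B3LYP-D3(BJ)/def2-SVP in the gas phase, in free energy (low modes after Grimme, 1 atm), above the minimum at the reactant end of the path. The step closes with a -10.8 kcal/mol reaction energy at ωB97M-V/def2-TZVP//B3LYP-D3(BJ)/def2-SVP in the gas phase, in free energy (low modes after Grimme, 1 atm), between the minima at the two ends of the path.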